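What can be read off the drawings before any energy is asked for? The first molecule, `[CH2-:8]/[N+:5](C)=[CH:2]/C`, has a positively charged nitrogen N5 that carries a methyl group and stands between two carbons: C8, a methylene end with the formal negative charge, and C2, which bears one hydrogen and one methyl group. The second, `C[C:1]#[C:6]Br`, is an alkyne with a methyl group on C1 and a bromine on C6. The product `C[C:1]1=[C:6](Br)[CH2:8][N:5](C)[C@H:2]1C` is a ring of five atoms. To reach it, C2-C1 forms and C8-C6 forms, C1-C6 drops to a double bond, and N5-C2 drops to a single bond.

How high should the climb be? The forecaster reasoned that a dipole with no stabilising group on either end would react readily. It thought that the bromine would help the alkyne only somewhat, and that the methyl group on C1 would hinder a little. It expected that bending the linear alkyne and giving up part of the dipole's conjugation would set the cost, so the barrier should be positive yet low. For the reaction energy, the forecaster argued that two pi bonds would be traded for two sigma bonds and that the charge separation would be relieved, so a strongly negative value was expected.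

Before a number can mean anything, its convention has to be known: the level is ωB97M-V/def2-TZVP//B3LYP-D3(BJ)/def2-SVP in the gas phase and the energies are given in electronic energy, unless something else is named; a barrier is counted from the separated molecules. For this saddle point the calculation finds a barrier of -1.0 kcal/mol in electronic energy above the separated molecules at ωB97M-V/def2-TZVP//B3LYP-D3(BJ)/def2-SVP in the gas phase. The blind forecast of 10.0 kcal/mol for the barrier in electronic energy above the separated molecules at ωB97M-V/def2-TZVP//B3LYP-D3(BJ)/def2-SVP in the gas phase was 11.0 kcal/mol too high. Across the whole step it gives a reaction energy of -98.6 kcal/mol in electronic energy between the separate, relaxed molecules of the two sides at ωB97M-V/def2-TZVP//B3LYP-D3(BJ)/def2-SVP in the gas phase. On that energy, the blind forecast of -60.0 kcal/mol for the reaction energy in electronic energy between the separate, relaxed molecules of the two sides at ωB97M-V/def2-TZVP//B3LYP-D3(BJ)/def2-SVP in the gas phase was 38.6 kcal/mol too high.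

How does the number depend on the level, with the geometries kept? Side by side, the barrier in electronic energy above the separated molecules in the gas phase, always with the saddle point and the minima on both sides as optimised at B3LYP-D3(BJ)/def2-SVP, comes to -3.1 kcal/mol at B3LYP-D3(BJ)/def2-SVP, -4.3 kcal/mol at B3LYP-D3(BJ)/6-31G(d), -3.0 kcal/mol at M06-2X/6-31G(d), 0.1 kcal/mol at ωB97X-D/def2-TZVP and -1.0 kcal/mol at ωB97M-V/def2-TZVP. Against the geometry's own level, in electronic energy in the gas phase, the change from B3LYP-D3(BJ)/def2-SVP to B3LYP-D3(BJ)/6-31G(d)//B3LYP-D3(BJ)/def2-SVP lowers the barrier, counted from the separated molecules, by 1.2 kcal/mol. Next, in electronic energy in the gas phase, the change from B3LYP-D3(BJ)/def2-SVP to M06-2X/6-31G(d)//B3LYP-D3(BJ)/def2-SVP moves the barrier, counted from the separated molecules, by 0.1 kcal/mol, which counts as about the same. With the range-separated functional, in electronic energy in the gas phase, the change from B3LYP-D3(BJ)/def2-SVP to ωB97X-D/def2-TZVP//B3LYP-D3(BJ)/def2-SVP raises the barrier, counted from the separated molecules, by 3.1 kcal/mol.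

What does a surrounding medium do? For the polar case, going from the gas phase to a conductor-like polarizable continuum model of acetonitrile at B3LYP-D3(BJ)/def2-SVP, in electronic energy, raises the barrier, counted from the separated molecules, by 1.1 kcal/mol. With the other model, going from the gas phase to the SMD (solvation model based on density) continuum model of acetonitrile at B3LYP-D3(BJ)/def2-SVP, in electronic energy, moves the barrier, counted from the separated molecules, by 0.7 kcal/mol, which counts as about the same. Turning to toluene, going from the gas phase to a conductor-like polarizable continuum model of toluene at B3LYP-D3(BJ)/def2-SVP, in electronic energy, moves the barrier, counted from the separated molecules, by 0.6 kcal/mol, which counts as about the same. Finally, going from the gas phase to the SMD (solvation model based on density) continuum model of toluene at B3LYP-D3(BJ)/def2-SVP, in electronic energy, moves the barrier, counted from the separated molecules, by 0.6 kcal/mol, which counts as about the same.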